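Let us start with what we can read off the drawings. We have two furans, the bromo member `Br[c:1]1[cH:8][cH:9][cH:5]o1` and the methoxy member `CO[c:1]1[cH:8][cH:9][cH:5]o1`, and each meets the same alkene, `C/[CH:3]=[CH:4]\C#N`. The one thing we change is the group on C1: a bromine atom in one member, a methoxy group in the other. That group sits right on a reacting atom. C1 stands beside the ring oxygen, and the new bond C1-C4 joins it to the alkene carbon with the cyano group. C5, the other carbon beside the ring oxygen, is joined through the new bond C5-C3 to the alkene carbon with the methyl group. As drawn, C1-C4 and C5-C3 form, C8-C9 rises to a double bond, and C1-C8, C9-C5 and C4-C3 each drop to a single bond.

What should the change of group do? The forecaster pictured both members as the same cycloaddition of an electron-rich furan with an electron-poor alkene. It reasoned that the methoxy group would donate strongly through its lone pair and raise the occupied orbital of the furan. The forecaster expected a larger orbital coefficient at C5 and a better orbital match with the alkene. The forecaster thought that bromine would donate weakly and pull harder through its inductive effect. The forecaster concluded that the methoxy member would have the clearly lower barrier. The forecaster guessed a size for that gap as well.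

What follows is electronic energy at ωB97M-V/def2-TZVP on geometries from B3LYP-D3(BJ)/def2-SVP in the gas phase wherever nothing else is named, with each barrier counted from the separated molecules. The blind forecast that the methoxy member would have the lower barrier holds: the barrier in electronic energy above the separated molecules at ωB97M-V/def2-TZVP//B3LYP-D3(BJ)/def2-SVP in the gas phase for the bromo member, 20.5 kcal/mol, is higher than that for the methoxy member, 17.4 kcal/mol. Now the size of the gap. The blind forecast of 3.0 kcal/mol for the gap by which the methoxy member would lie below the other, both barriers taken in electronic energy above the separated molecules at ωB97M-V/def2-TZVP//B3LYP-D3(BJ)/def2-SVP in the gas phase, came out 0.1 kcal/mol too small, which counts as a hit. Side by side on the board, the barrier in electronic energy above the separated molecules at ωB97M-V/def2-TZVP//B3LYP-D3(BJ)/def2-SVP in the gas phase of the bromo member lies 3.1 kcal/mol above that of the methoxy member.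

Next come the transition states. Each member has an endo transition state in which the reacting atoms form a ring of six atoms. Bond orders are Wiberg bond orders in the IAO basis, at B3LYP-D3(BJ)/def2-SVP.

We begin with C1-C4, the new bond on the atom that carries the group. The share of its change in bond order that C1-C4 has made at the transition state of the methoxy member, 27%, is smaller than that at the transition state of the bromo member, 35%. Now we move to the other end of the furan. The share of its change in bond order that C5-C3 has made at the transition state of the methoxy member, 60%, is larger than that at the transition state of the bromo member, 54%. Within the methoxy member we can set its two new bonds against each other: at the transition state of the methoxy member, C5-C3 is further along than C1-C4. For the pair of forming bonds in each member, the mean share of their change in bond order that the two forming bonds have made at the transition state of the methoxy member, 43%, and that at the transition state of the bromo member, 45%, are about the same. And on the position along the path, the transition state is central in both members.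

How evenly do the two new bonds change? The synchronicity at the transition state of the bromo member, 0.79, is larger than that at the transition state of the methoxy member, 0.62.

Where does the step end? In each member the product is a bridged ring with the oxygen between C1 and C5, and C1 keeps its group. The reaction energy in electronic energy between the separate, relaxed molecules of the two sides at ωB97M-V/def2-TZVP//B3LYP-D3(BJ)/def2-SVP in the gas phase for the methoxy member, -15.9 kcal/mol, is lower than that for the bromo member, -14.4 kcal/mol.

Finally, the barrier in electronic energy above the separated molecules at B3LYP-D3(BJ)/def2-SVP in the gas phase for the methoxy member, 13.6 kcal/mol, is lower than that for the bromo member, 17.1 kcal/mol.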